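`[H]/[N:8]=[CH:6]\[CH:7]=[CH:2]\O`

What happens to the bonds when this open chain closes into a small ring, and how high is the barrier?

The bonds change in a ring of four reacting atoms at the saddle point, C2, C7, C6 and N8, in this reaction: `[H]/[N:8]=[CH:6]\[CH:7]=[CH:2]\O>>O[CH:2]1[NH:8][CH:6]=[CH:7]1`. In this step a carbon-nitrogen bond forms, a carbon-carbon single bond becomes a double bond, a carbon-carbon double bond becomes a single bond and a carbon-nitrogen double bond becomes a single bond; the steps of its class, steps that start from one molecule, taken from a public data set and computed anew, all share this pattern of bonds between the same elements. Membership goes by the changing bonds and by which of them share an atom, not by what else the molecule bears; the largest member has 9 non-hydrogen atoms.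

The reactant is an open chain, an imine at one end and an enol at the other. N8 bears one hydrogen and a double bond to C6. C6 bears one hydrogen and a single bond to C7. C7 bears one hydrogen and a double bond to C2. C2 bears one hydrogen and the hydroxyl group. N8 and C2 stand at the two ends of this stretch of four atoms, and the new bond C2-N8 joins them. C2-C7 drops to a single bond, C6-C7 rises to a double bond, and C6-N8 drops to a single bond. The product holds a four-membered ring with one nitrogen in it. C2 is now a ring carbon bearing the hydroxyl group and one hydrogen, with single bonds to N8 and C7, and N8 is a ring nitrogen bearing one hydrogen between C2 and C6.

B3LYP-D3(BJ)/def2-SVP, gas phase, for energies, geometries and harmonic frequencies alike; in this class one molecule passes through the saddle point, and both barriers count from the minimum at the reactant end of the path. A barrier with zero-point energy is the electronic barrier plus the change in the energy that vibrations retain at absolute zero. For this step the calculation gives 46.8 kcal/mol in electronic energy and 45.9 kcal/mol with zero-point energy: its correction is -0.9 kcal/mol. -1.3 kcal/mol is the median correction over 212 of the class's steps, and -2.0 kcal/mol to -0.8 kcal/mol holds four in five of them; the step told here lies inside that range. With 1.3 kcal/mol taken off, the electronic barrier met the barrier with zero-point energy within 0.7 kcal/mol in at least four of five counted steps; the same serves for a further step of the class. Checked on this step itself: 45.5 kcal/mol from the rule, 45.9 kcal/mol from the calculation, a distance of 0.4 kcal/mol, inside the margin.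

How often such an estimate holds was counted on some computed cases of the class; for further cases it may hold less often.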